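`C[CH:1]=[C:5]=O.CCC(C)=[C:2]=[O:3]`

The forecaster reasoned that the terminal carbon C1 of the methyl-substituted ketene should be the nucleophilic end of its cumulated system and that the central carbon C2 of the other ketene should be the electrophilic site. The step drawn here, read from left to right, is a [2+2] cycloaddition of two ketenes to a 4-alkylidene beta-lactone (the diketene type). Partner A is `C[CH:1]=[C:5]=O`, which bears C1 and C5, and partner B is `CCC(C)=[C:2]=[O:3]`, which bears C2 and O3. The drawn product has a four-membered ring. That ring runs through C1, C2, O3 and C5, and C1 keeps its methyl group. An exocyclic double bond at C2 carries the carbon with the ethyl and methyl groups. The new bonds are C1-C2 and C5-O3, while C1-C5 and C2-O3 each drop to a single bond.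

The approach of C1 to C2 was expected to be the main event, with O3 swinging in toward C5 only as charge built on it. C1-C2 should then be well advanced at the transition state but not yet covalent. The forecaster expected C5-O3 to trail C1-C2 at that point, because O3 should commit only once the charge separation had developed. The two alkyl groups on partner B should slow the attack at C2, and the methyl group on C1 should make that terminus more nucleophilic. The forecaster judged that these two effects would roughly offset. The barrier should then resemble that of the parent ketene dimerization, and the cost of bringing two molecules together should raise it. The forecaster reasoned that the transition state would lie early because the overall change should be downhill and both forming bonds should still be long.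

The energies come next. For all of them, unless something else is named, an energy here is a free energy (harmonic, 1 M) at ωB97M-V/def2-TZVP on geometries from B3LYP-D3(BJ)/def2-SVP in the gas phase, and a barrier is counted from the separated molecules. The overall step carries a -18.9 kcal/mol reaction energy in free energy (harmonic, 1 M) between the separate, relaxed molecules of the two sides at ωB97M-V/def2-TZVP//B3LYP-D3(BJ)/def2-SVP in the gas phase. A further question is what the partners spend on reaching the saddle point. The electronic distortion energy of partner A at B3LYP-D3(BJ)/def2-SVP in the gas phase, 14.9 kcal/mol, is smaller than that of partner B, 36.9 kcal/mol. Between them the calculation finds an electronic interaction energy of -34.3 kcal/mol between the two distorted partners at the transition state at B3LYP-D3(BJ)/def2-SVP in the gas phase. The electronic profile has a barrier in electronic energy above the separated molecules at B3LYP-D3(BJ)/def2-SVP in the gas phase that comes to 17.4 kcal/mol. Counted in free energy, the climb arrives at a barrier in free energy (harmonic, 1 M) above the separated molecules at ωB97M-V/def2-TZVP//B3LYP-D3(BJ)/def2-SVP in the gas phase that comes to 32.5 kcal/mol. The blind forecast of 28.0 kcal/mol for the barrier in free energy (harmonic, 1 M) above the separated molecules at ωB97M-V/def2-TZVP//B3LYP-D3(BJ)/def2-SVP in the gas phase came out 4.5 kcal/mol too low.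

The optimised saddle point has a single imaginary frequency of 255i cm-1. Turning to its geometry, the structure has C1-C2 at 1.61 Å at the transition state. The forecast of 2.10 Å for C1-C2 came out 0.49 Å too long. The other forming bond stands at C5-O3 at 2.43 Å. The forecast of 2.45 Å for C5-O3 came out 0.02 Å too long, which counts as a hit. The closed ring has C1-C2 at 1.52 Å at the product end of the path and C5-O3 at 1.38 Å.

What remains is how the motion and the bonding divide between the two new bonds. Of the stretching of the two forming bonds in the imaginary mode, C5-O3 makes up 92%. For the bonding, the bond orders are of Wiberg's kind, in the IAO basis and the charges are IAO charges, at B3LYP-D3(BJ)/def2-SVP. The forming bonds show C1-C2 with a bond order of 0.76 at the transition state and C5-O3 with a bond order of 0.15. The two bonds of the ketene units show C1-C5 with a bond order of 1.14 and C2-O3 with a bond order of 1.39. C1-C2 has made 78% of its change in bond order, and C5-O3 has made 15% of its change in bond order. On average the two forming bonds stand at 46% of their change in bond order. Concerning the place of the saddle point on the path, the blind forecast that the transition state would be early does not hold: the saddle point is central.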